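`C[C@:1]1(c2ccc(C#N)cc2)[CH:8]=[CH:4][CH2:3][S:6]1(=O)=O`

Two bonds have to break, C1-S6 and C3-S6, in `C[C@:1]1(c2ccc(C#N)cc2)[CH:8]=[CH:4][CH2:3][S:6]1(=O)=O>>C/[C:1](c1ccc(C#N)cc1)=[CH:8]\[CH:4]=[CH2:3].O=[S:6]=O`, and no bond is drawn as forming. The reactant ring has five members: C1, C8, C4, C3 and S6. S6 carries two oxygens, C1 holds a methyl group and a phenyl ring with a cyano group on it, and C3 is a methylene. With S6 gone, along with its two oxygens, the four carbons C1, C8, C4 and C3 stay as an open chain. C1-C8 rises to a double bond. C4-C3 rises to a double bond. C8-C4 drops to a single bond. What comes out is `C=C/C=C(\C)c1ccc(C#N)cc1` beside `O=S=O`. As drawn, from left to right, this step is a cheletropic loss of sulfur dioxide from a 3-sulfolene to a diene.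

The saddle point and the minima on both sides were optimised at B3LYP-D3(BJ)/def2-SVP in gas phase, and each other level in these notes is a single point on those structures. Open questions for later me: what does each switch away from the geometry's own level do to the barrier? How high is the barrier at each level? What sign does the reaction energy carry at each?

Unless something else is named, an energy here is an electronic energy at B3LYP-D3(BJ)/def2-SVP in the gas phase, and a barrier is counted from the reactant at its lowest located minimum.

Shifts go down first, one level at a time, in the order the names suggest. In the calculation, going from B3LYP-D3(BJ)/def2-SVP to B3LYP/6-31G(d)//B3LYP-D3(BJ)/def2-SVP, in electronic energy in the gas phase, raises the barrier, counted from the reactant at its lowest located minimum, by 1.2 kcal/mol. Now keep that basis set and change the functional. Here going from B3LYP-D3(BJ)/def2-SVP to M06-2X/6-31G(d)//B3LYP-D3(BJ)/def2-SVP, in electronic energy in the gas phase, raises the barrier, counted from the reactant at its lowest located minimum, by 10.7 kcal/mol. Next, keep that functional and change the basis set. For this switch, going from B3LYP-D3(BJ)/def2-SVP to M06-2X/def2-TZVP//B3LYP-D3(BJ)/def2-SVP, in electronic energy in the gas phase, raises the barrier, counted from the reactant at its lowest located minimum, by 11.8 kcal/mol. One more functional remains, with a basis set of its own. On this last switch, going from B3LYP-D3(BJ)/def2-SVP to ωB97X-D/6-311+G(d,p)//B3LYP-D3(BJ)/def2-SVP, in electronic energy in the gas phase, raises the barrier, counted from the reactant at its lowest located minimum, by 9.9 kcal/mol.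

Now the barriers themselves, in that same order, with the geometry's own level at the head. As computed, keeping the structures of the saddle point and of the minima on both sides as B3LYP-D3(BJ)/def2-SVP gave them, the barrier in electronic energy above the reactant at its lowest located minimum in the gas phase is 18.0 kcal/mol at B3LYP-D3(BJ)/def2-SVP, 19.2 kcal/mol at B3LYP/6-31G(d), 28.7 kcal/mol at M06-2X/6-31G(d), 29.8 kcal/mol at M06-2X/def2-TZVP and 27.9 kcal/mol at ωB97X-D/6-311+G(d,p).

Each level also has a reaction energy for the two sides, and the order stays as above. The calculation gives a reaction energy in electronic energy between the separate, relaxed molecules of the two sides at B3LYP-D3(BJ)/def2-SVP in the gas phase that comes to 5.4 kcal/mol. Next comes a reaction energy in electronic energy between the separate, relaxed molecules of the two sides at B3LYP/6-31G(d)//B3LYP-D3(BJ)/def2-SVP in the gas phase that comes to -3.5 kcal/mol. After that stands a reaction energy in electronic energy between the separate, relaxed molecules of the two sides at M06-2X/6-31G(d)//B3LYP-D3(BJ)/def2-SVP in the gas phase that comes to 12.1 kcal/mol. The step then shows a reaction energy in electronic energy between the separate, relaxed molecules of the two sides at M06-2X/def2-TZVP//B3LYP-D3(BJ)/def2-SVP in the gas phase that comes to 12.2 kcal/mol. The last entry is a reaction energy in electronic energy between the separate, relaxed molecules of the two sides at ωB97X-D/6-311+G(d,p)//B3LYP-D3(BJ)/def2-SVP in the gas phase that comes to 8.6 kcal/mol.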